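Notes for later, starting from the groups at the reacting atoms. In the amine borane `[BH3-:8][NH3+:5]`, boron B8 and nitrogen N5 are bonded to each other. B8 bears three hydrogens and a formal minus charge, N5 bears three hydrogens and a formal plus charge, and neither atom carries anything else. In `COC(C[CH:2]=[O:1])OC`, C2 is the aldehyde carbon: it bears one hydrogen, a double bond to O1, and a methylene carbon. That methylene leads on to a carbon bearing two methoxy groups and one hydrogen. The full reaction with labels: `[BH3-:8][NH3+:5].COC(C[CH:2]=[O:1])OC>>[BH2:8][NH2:5].COC(C[CH2:2][OH:1])OC`. As drawn, from left to right, this step is a transfer of two hydrogens from an amine borane to a carbonyl group.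

The hydrogens to track are H8, one of the three on B8, and H5, one of the three on N5. Two bonds break, B8-H8 and H5-N5. Two bonds form, H8-C2 and H5-O1. The hydrogen from boron ends on carbon, and the hydrogen from nitrogen ends on oxygen. The two atoms giving up hydrogen are bonded to each other, and so are the two atoms taking it up. C2-O1 drops to a single bond. As drawn, a single line joins B8 and N5 on both sides of the arrow. New in the products: an alcohol end on the chain, with two hydrogens on C2 and one on O1, and a small boron-nitrogen molecule with two hydrogens on each of B8 and N5 and no formal charge on either. The methylene carbon and the carbon with the two methoxy groups are drawn alike on both sides.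

The geometries come from B3LYP-D3(BJ)/def2-SVP; the barriers, electronic energies in the gas phase, count from the complex of the two partners. At B3LYP-D3(BJ)/def2-SVP the saddle point lies 5.7 kcal/mol below the separated molecules and above the complex to which they first bind, 16.8 kcal/mol below them: the barriers here count from that complex. Keep basis-set superposition in mind: with a double-zeta basis, partners that sit close use each other's basis functions, so the complex and the saddle point both come out a few kcal/mol too low relative to the separated molecules. 11.1 kcal/mol at B3LYP-D3(BJ)/def2-SVP, 12.7 kcal/mol at B3LYP-D3(BJ)/def2-TZVP: this step's barrier moves by +1.6 kcal/mol between the two. Its class, 155 steps computed alike, has a median of +1.4 kcal/mol for that change, with eight of ten from +0.7 kcal/mol to +1.9 kcal/mol: this step lies inside that span. In eight of ten or more of these steps the class's median, added to the barrier at B3LYP-D3(BJ)/def2-SVP, gave the barrier at B3LYP-D3(BJ)/def2-TZVP to within 0.7 kcal/mol: on a next step of the class computed alike allow for that much. For this step too the sum came within the allowance: 12.5 kcal/mol, 0.2 kcal/mol from its barrier at B3LYP-D3(BJ)/def2-TZVP; without the median added the miss is 1.6 kcal/mol; this step is itself among the 155 steps counted.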